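`C/[N:9]=[N+:8](\C)[N-:2]C(=O)C(F)(F)F.C1COC([C:5]#[CH:1])O1`

The ring in which the bonds change has five atoms, N9, N8, N2, C1 and C5, and the step as drawn is `C/[N:9]=[N+:8](\C)[N-:2]C(=O)C(F)(F)F.C1COC([C:5]#[CH:1])O1>>C[N:9]1[N:8](C)[N:2](C(=O)C(F)(F)F)[CH:1]=[C:5]1C1OCCO1`.
As drawn, from left to right, this step is a 1,3-dipolar cycloaddition of an azimine to an alkyne.
Partner A is `C/[N:9]=[N+:8](\C)[N-:2]C(=O)C(F)(F)F`, which bears N2, N8 and N9, and partner B is `[CH:1]#[C:5]C1OCCO1`, which bears C1 and C5.

In partner A the three nitrogen atoms form a chain. N9 stands at one end and carries a methyl group, and N8 stands in the middle, with the second methyl group and the formal positive charge. N2 stands at the other end, with the formal negative charge and the trifluoroacetyl group. In partner B, C5 carries a five-membered ring with two oxygen atoms, and C1 carries a hydrogen atom. The two ends of the nitrogen chain meet the two alkyne carbons, so a ring closes. Two bonds form, N9-C5 and N2-C1. N9-N8 drops to a single bond, and C5-C1 is drawn triple in partner B and double in the product. The product as drawn carries no formal charges.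

Does the path pass through an intermediate? On the computed path, the path runs in one stage. The optimised saddle point has a single imaginary frequency of 358i cm-1.

How long are the forming bonds there? The structure has N9-C5 at 2.16 Å and N2-C1 at 2.11 Å at the transition state. The path ends with an N9-C5 distance of 1.40 Å at the product end of the path and an N2-C1 distance of 1.43 Å.

Which of the new bonds has come further, and where does the saddle point lie between the two ends? Bond orders are Wiberg bond orders in the IAO basis and charges are IAO charges, at B3LYP-D3(BJ)/def2-SVP. The forming bonds stand at an N9-C5 bond order of 0.34 at the transition state and an N2-C1 bond order of 0.33. N9-C5 has covered 30% of the way to its product bond order, and N2-C1 has covered 32% of the way to its product bond order. At the transition state, N2-C1 and N9-C5 are about equally far along, with a synchronicity of 0.97 at the transition state. The saddle point is early, and on average the two forming bonds stand at 31% of their change in bond order at the transition state. Among the bonds present in the partners, the saddle point has an N9-N8 bond order of 1.35, a C5-C1 bond order of 2.46 and an N8-N2 bond order of 1.22.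

Which partner gives electrons? The frontier orbitals supply one measure: the gap from the HOMO of partner B to the LUMO of partner A at B3LYP-D3(BJ)/def2-SVP, 5.0 eV, is smaller than the gap from the HOMO of partner A to the LUMO of partner B at B3LYP-D3(BJ)/def2-SVP, 7.6 eV. The charges supply another, with a net charge of -0.01 e on partner A at the transition state and a net charge of 0.01 e on partner B at the transition state.

How high is the climb to this saddle point, and where does the step end? Barriers are counted from the complex of the two partners; unless something else is named they are given in electronic energy, in the gas phase, at ωB97M-V/def2-TZVP//B3LYP-D3(BJ)/def2-SVP. The barrier in electronic energy above the complex of the two partners in the gas phase, always with the saddle point and the minima on both sides as optimised at B3LYP-D3(BJ)/def2-SVP, comes to 15.4 kcal/mol at B3LYP-D3(BJ)/def2-SVP, 16.1 kcal/mol at M06-2X/6-31G(d), 14.9 kcal/mol at PBE0-D3(BJ)/def2-TZVP, 17.8 kcal/mol at ωB97X-D/def2-SVP and 17.9 kcal/mol at ωB97M-V/def2-TZVP. For a polar medium, going from the gas phase to the SMD (solvation model based on density) continuum model of acetonitrile at B3LYP-D3(BJ)/def2-SVP, in electronic energy, moves the barrier, counted from the complex of the two partners, by 0.3 kcal/mol, which counts as about the same. The end of the step comes with a reaction energy in electronic energy between the minima at the two ends of the path at ωB97M-V/def2-TZVP//B3LYP-D3(BJ)/def2-SVP in the gas phase that comes to -51.1 kcal/mol.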